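`C[N:1]([SiH3:4])[C:7](c1cccc([N+](=O)[O-])c1)=[O:2]`

Notes to self. N1 carries a methyl group and a silyl group built on Si4, and its third bond goes to the carbonyl carbon C7. C7 also bears O2 and a benzene ring, and that ring has a nitro group meta to C7. Si4 has three hydrogens besides its bond to N1. The step as drawn: `C[N:1]([SiH3:4])[C:7](c1cccc([N+](=O)[O-])c1)=[O:2]>>C/[N:1]=[C:7](\c1cccc([N+](=O)[O-])c1)[O:2][SiH3:4]`. As drawn, from left to right, this step is a 1,3-shift of a silyl group from nitrogen to oxygen.

Left side: an amide of meta-nitrobenzoic acid, neutral overall, with O2 bonded to C7 alone as the carbonyl oxygen. Right side: a silyl imidate of that acid, also neutral overall, an isomer of the amide. Here O2 links C7 to Si4, and N1 has just two partners, the methyl carbon and C7.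

New on the product side is the silicon-oxygen bond: Si4-O2 forms. Gone is the silicon-nitrogen bond: Si4-N1 breaks, and Si4 passes from N1 to O2. Between the two heteroatoms that stay bonded to C7, the double bond changes place. N1-C7 rises to a double bond, and C7-O2 drops to a single bond. The silyl group's new partner, O2, and its old partner, N1, are both attached to C7.

Each reaction energy is taken between the reactant and the product, each at its lowest located minimum; the energies are electronic, in the gas phase; the geometries come from B3LYP-D3(BJ)/def2-SVP and stay the same at both levels. This step's reaction energy reads 4.8 kcal/mol at B3LYP-D3(BJ)/def2-SVP and 3.2 kcal/mol at B3LYP-D3(BJ)/def2-TZVP; that is a shift of -1.6 kcal/mol. For this class (198 counted steps), the shift has its median at -1.7 kcal/mol; -2.3 kcal/mol to -1.5 kcal/mol holds eight of ten; this step, one of those counted, lies inside that span. As to a further step of the class, its reaction energy at B3LYP-D3(BJ)/def2-SVP less 1.7 kcal/mol stands for the one at B3LYP-D3(BJ)/def2-TZVP, give or take 0.6 kcal/mol, as far as that span reaches from the median; what the margin covers is the shift's spread among the counted steps, not the error of either level. Worked on this step, 4.8 kcal/mol less 1.7 kcal/mol makes 3.1 kcal/mol; the value computed at B3LYP-D3(BJ)/def2-TZVP is 3.2 kcal/mol, 0.1 kcal/mol away, inside the margin.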